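The ring in which the bonds change holds five atoms, and the reaction as drawn, `COC(=O)[C:2]#[N+:1][N-:7]C.COC(=O)C[C:3]#[C:8]C>>COC(=O)C[c:3]1[c:2](C(=O)OC)[n:1][n:7](C)[c:8]1C`, shows which they are: C2, N1 and N7 from one partner, C3 and C8 from the other. The step drawn here, read from left to right, is a 1,3-dipolar cycloaddition of a nitrile imine to an alkyne.

One partner, `COC(=O)[C:2]#[N+:1][N-:7]C`, is built on the chain C2, N1, N7. C2 carries an ester group and is triply bonded to N1, which bears a formal positive charge. N7 bears a formal negative charge and a methyl group. The other partner, `COC(=O)C[C:3]#[C:8]C`, has its triple bond between C3 and C8. C3 carries a methylene group that links it to a second ester group, and C8 carries a methyl group.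

In the product, `COC(=O)C[c:3]1[c:2](C(=O)OC)[n:1][n:7](C)[c:8]1C`, the five atoms are closed into one ring, in the sequence C2, N1, N7, C8, C3, and the drawing shows no formal charges. No atom leaves: the product holds every atom of both partners. C2-C3 forms between the ester-bearing carbon of one partner and the methylene-bearing carbon of the other. N7-C8 forms between the methylated nitrogen and the methylated carbon of the alkyne. Each of C2, C3, N7 and C8 takes on one new neighbour, while N1 keeps C2 and N7 as its two neighbours. Both ester groups lie outside the ring, one directly on C2 and one on the methylene group at C3. The two methyl groups stand on the adjacent ring atoms N7 and C8.

Energies are given in electronic energy at B3LYP-D3(BJ)/def2-SVP in the gas phase, unless something else is named, and a barrier is counted from the complex of the two partners. By bond order is meant the Wiberg bond order in the IAO basis. The atoms to watch along the path are C2 and C3, and N7 and C8, the two pairs joined in the product. In the calculation, 2% of the way along the stretch of the path in which the bonds change the electronic energy at B3LYP-D3(BJ)/def2-SVP in the gas phase lies 12.1 kcal/mol above the complex of the two partners; C2-C3 measures 2.57 Å (bond order 0.08), N7-C8 measures 2.65 Å (0.06).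

Where does the transition state lie? The transition state is reached at 20% of the stretch of the path in which the bonds change. How high is that transition state? The saddle point comes with a barrier of 14.8 kcal/mol in electronic energy above the complex of the two partners at B3LYP-D3(BJ)/def2-SVP in the gas phase. Beside it stands a barrier of 16.4 kcal/mol in electronic energy above the complex of the two partners at ωB97M-V/def2-TZVP//B3LYP-D3(BJ)/def2-SVP in the gas phase. How far have the two forming bonds come at that point? The two forming bonds have made 15% of their change in bond order at the transition state, on average: by that measure (under 40% early, over 60% late) it is early; where it lies on the way, in per cent of the stretch, is another measure. The path runs in one stage.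

The atoms to look at again are C2, C3, N7 and C8. Then, on the computed path, 97% of the way along the stretch of the path in which the bonds change the electronic energy at B3LYP-D3(BJ)/def2-SVP in the gas phase lies 78.8 kcal/mol below the complex of the two partners; C2-C3 measures 1.47 Å (bond order 1.20), N7-C8 measures 1.49 Å (1.13). The point at 97% of that stretch is not the path's end: its energy stands 25.0 kcal/mol above the minimum at the product end of the path. The calculation gives a -103.8 kcal/mol reaction energy in electronic energy between the minima at the two ends of the path at B3LYP-D3(BJ)/def2-SVP in the gas phase.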